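`FC(F)(F)c1ccc(/[CH:7]=[CH:6]/[CH2:8][SiH3:9])cc1>>FC(F)(F)c1ccc([C@@H:7]([CH:6]=[CH2:8])[SiH3:9])cc1`

`CC(C)/[CH:7]=[CH:6]/[CH2:8][SiH3:9]>>CC(C)[C@H:7]([CH:6]=[CH2:8])[SiH3:9]`

The two reactions drawn here belong to one class: read from left to right, each is a 1,3-silyl shift of an allylsilane.

The 4-(trifluoromethyl)phenyl member and the isopropyl member share one reacting skeleton. In each reactant, a silyl group with silicon atom Si9 is bound to the methylene carbon C8; C8 is joined to C6, and C6 is double-bonded to C7. In both reactions, the Si9-C7 bond forms and the Si9-C8 bond breaks. C6-C7 drops to a single bond, and C8-C6 rises to a double bond. Silicon keeps its three hydrogens throughout the drawn change.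

The two reactants differ in one group, and it stands on C7, the atom that receives the silyl group. In the 4-(trifluoromethyl)phenyl member, C7 bears a benzene ring, with the trifluoromethyl group para to the ring carbon attached to C7 and thus further off from the reacting atoms. In the isopropyl member, C7 bears an isopropyl group through that group's central carbon.

Each product has a terminal alkene made up of C6 and C8. Its C7 is a stereocentre that carries hydrogen, the silyl group, C6 and the varied group.

Each structure is the one optimised at B3LYP-D3(BJ)/def2-SVP, whatever the level of its energy; a gap is called only where it is larger than 1.0 kcal/mol; the two barriers have the same kind of zero: the reactant at its lowest located minimum; the barriers are given in electronic energy, in the gas phase. For the 4-(trifluoromethyl)phenyl member the barrier at B3LYP-D3(BJ)/def2-SVP is 47.5 kcal/mol, for the isopropyl member it is 51.0 kcal/mol: the 4-(trifluoromethyl)phenyl member has the lower barrier, by 3.5 kcal/mol. The 4-(trifluoromethyl)phenyl member's barrier stands at 46.2 kcal/mol and the isopropyl member's at 49.8 kcal/mol at B3LYP-D3(BJ)/def2-TZVP; between the two lies a gap of 3.6 kcal/mol, the 4-(trifluoromethyl)phenyl member being the lower. The 4-(trifluoromethyl)phenyl member's barrier moves by -1.3 kcal/mol from B3LYP-D3(BJ)/def2-SVP to B3LYP-D3(BJ)/def2-TZVP, the isopropyl member's by -1.2 kcal/mol; the gap between the two, counted as the isopropyl member's barrier less the 4-(trifluoromethyl)phenyl member's, changes from +3.5 kcal/mol to +3.6 kcal/mol, by 0.1 kcal/mol. With 245 pairs of 186 reactions of this class counted, a single barrier moves by a median of 1.3 kcal/mol, the gap of a pair by a median of 0.1 kcal/mol, signs left aside; eight of ten gaps stay within 0.4 kcal/mol; the order that is called at B3LYP-D3(BJ)/def2-SVP, in 158 pairs, stands at B3LYP-D3(BJ)/def2-TZVP in 149, is turned round in none and is too close to call in 9; this pair is among those counted. If a further pair of this class is in question, the gap at B3LYP-D3(BJ)/def2-TZVP is estimated as the gap at B3LYP-D3(BJ)/def2-SVP, plus or minus 0.4 kcal/mol in eight cases of ten; the barriers themselves move at least twice as far: 1.3 kcal/mol in the median against 0.1 kcal/mol; what is counted is what the change of level does to a pair's gap, not the error of either level. With 0.1 kcal/mol, the move of this pair's gap lies within the allowance of 0.4 kcal/mol; the order of the two holds, with the 4-(trifluoromethyl)phenyl member the lower at B3LYP-D3(BJ)/def2-SVP as at B3LYP-D3(BJ)/def2-TZVP.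

How often such an estimate holds was counted on some computed cases of the class; for further cases it may hold less often.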